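At the reactant end of the path stands `C#CCCNC=O`, written with labels on the reacting atoms as `C#CC[CH2:9][NH:6][CH:5]=O`. The chain begins with a terminal alkyne, continues through a methylene group to C9, and C9 is bonded to the nitrogen N6. N6 carries one hydrogen and the formyl carbon C5, which in turn bears a doubly bonded oxygen and a hydrogen of its own. C9 holds two hydrogens, and one of them is H9. The alkyne and the methylene group next to it appear unchanged on both sides of the equation.

The products are the imine `[H]/[N:6]=[CH:9]\CC#C` and formaldehyde, `[CH2:5]=O`. A comparison of the drawn structures gives the list of events. H9 leaves C9, so C9-H9 breaks. H9 arrives at the formyl carbon, so C5-H9 forms. The formyl carbon is released from nitrogen, so C5-N6 breaks. The bond N6-C9, single in the reactant, rises to a double bond in the imine. The atoms C9, H9, C5 and N6 are the ones involved, and at the transition state the reacting atoms form a ring of four atoms.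

Several questions are open. How high is the barrier for such a hydrogen transfer across a ring of four? Where do the atoms stand at the stations of the path, and what does each station cost in energy? Does the hydrogen let go of one carbon while it is taken up by the other, or are these separate events?

Two conventions are needed for the answers. For the energies, the level is B3LYP-D3(BJ)/def2-SVP in the gas phase and the energies are given in electronic energy, unless something else is named; a barrier is counted from the minimum at the reactant end of the path. For the bonds, bond orders are Wiberg bond orders in the IAO basis.

The path is followed from the reactant end. The things to look at in the molecule are the distance from H9 to the formyl carbon, the hold of C9 on H9, and the link between formyl carbon and nitrogen. In the calculation, 25% into the stretch of the path in which the bonds change, the electronic energy at B3LYP-D3(BJ)/def2-SVP in the gas phase stands at 35.0 kcal/mol above the minimum at the reactant end of the path; C5-H9 is 2.00 Å long (bond order 0.02), C9-H9 is 1.10 Å long (0.91), C5-N6 is 1.47 Å long (0.97).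

The next matter is the transfer of the hydrogen itself, which involves two of the listed bonds. According to the computed bond orders, along the path C9-H9 and C5-H9 change together.

The top of the path comes next. The climb comes out as a barrier of 88.7 kcal/mol in electronic energy above the minimum at the reactant end of the path at B3LYP-D3(BJ)/def2-SVP in the gas phase. On the same geometries, the second level yields a barrier of 89.9 kcal/mol in electronic energy above the minimum at the reactant end of the path at ωB97M-V/def2-TZVP//B3LYP-D3(BJ)/def2-SVP in the gas phase.

What remains is the far end of the stretch, where the same three bonds are inspected again, now with the question how much of each is present once H9 sits on the formyl carbon. The optimised path shows that 100% into the stretch of the path in which the bonds change, the electronic energy at B3LYP-D3(BJ)/def2-SVP in the gas phase stands at 62.5 kcal/mol above the minimum at the reactant end of the path; C5-H9 is 1.13 Å long (bond order 0.88), C9-H9 is 2.21 Å long (0.01), C5-N6 is 2.04 Å long (0.20).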